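`C=C[N:3]=[N+:4]=[N-:6].CC(C)[C:1](C)=[CH2:9]`

Five atoms make up the ring to keep an eye on here: N3, N4 and N6 from one molecule, C1 and C9 from the other. Drawn out, the reaction is `C=C[N:3]=[N+:4]=[N-:6].CC(C)[C:1](C)=[CH2:9]>>C=C[N:3]1[N:4]=[N:6][C@@:1](C)(C(C)C)[CH2:9]1`. As drawn, from left to right, this step is a 1,3-dipolar cycloaddition of an azide to an alkene.

Take the two starting materials one at a time. The azide is `C=C[N:3]=[N+:4]=[N-:6]`. Its three nitrogens form a chain: N3 carries the vinyl group, N4 in the middle has the formal plus charge, and N6 at the free end has the formal minus charge. The alkene is `[CH2:9]=[C:1](C)C(C)C`. Its double bond runs from C9, a methylene end with two hydrogens, to C1, which carries a methyl group and an isopropyl group.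

Now the product, `C=C[N:3]1[CH2:9][C@:1](C)(C(C)C)[N:6]=[N:4]1`. Reading the drawing, two bonds form: N3-C9 and N6-C1. The two ends of the nitrogen chain are tied to the two ends of the alkene, so going round the ring one meets N3, N4, N6, C1, C9 and then N3 again. C9-C1 drops to a single bond, and N3-N4 drops to a single bond as well. N4-N6 is drawn as a double bond on both sides of the arrow. Every pair of atoms bonded on the left is still bonded on the right.

What follows is electronic energy at B3LYP-D3(BJ)/def2-SVP in the gas phase, with each barrier counted from the complex of the two partners, wherever nothing else is named. Bond orders are Wiberg bond orders in the IAO basis.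

Now follow the path, watching N3 with C9 and N6 with C1: at 25% of the stretch of the path in which the bonds change, the electronic energy at B3LYP-D3(BJ)/def2-SVP in the gas phase is 16.6 kcal/mol above the complex of the two partners, with N3-C9 at 2.34 Å (bond order 0.15), N6-C1 at 2.37 Å (0.16).

Where does the transition state lie on that stretch? The transition state lies at 43% of the stretch of the path in which the bonds change. How high does the energy go at that point? The calculation gives a 19.0 kcal/mol barrier at B3LYP-D3(BJ)/def2-SVP in the gas phase, in electronic energy, above the complex of the two partners, set beside a 24.7 kcal/mol barrier at ωB97M-V/def2-TZVP//B3LYP-D3(BJ)/def2-SVP in the gas phase, in electronic energy, above the complex of the two partners. Is that transition state early or late? Early or late is judged here by the bond orders: on average the two forming bonds have come 34% of their way at the transition state (early under 40%, late over 60%), which makes it early; the place on the way, in per cent of the stretch, is a second measure. The path runs in one stage.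

C9 remains the methylene end, and C1 keeps its methyl and isopropyl groups all the way. Back at the ring, the atoms to read are again N3 with C9 and N6 with C1: at 74% of the stretch of the path in which the bonds change, the electronic energy at B3LYP-D3(BJ)/def2-SVP in the gas phase is 7.6 kcal/mol above the complex of the two partners, with N3-C9 at 1.85 Å (bond order 0.71), N6-C1 at 1.80 Å (0.73).

The path goes on beyond the point at 74% of that stretch: the energy there is still 31.8 kcal/mol above the minimum at the product end of the path. The whole step comes to a -24.2 kcal/mol reaction energy at B3LYP-D3(BJ)/def2-SVP in the gas phase, in electronic energy, between the minima at the two ends of the path.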